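`O[CH:2]=[O:9].C[CH:4]=[CH2:5]`

Which bonds have to be made and broken among C2, O9, C4 and C5 in `O[CH:2]=[O:9].C[CH:4]=[CH2:5]>>C[CH:4]1[O:9][CH:2](O)[CH2:5]1`?

Sorted by what happens to the bonds, this step stands with steps that start from two molecules, from a public data set, recomputed at one level, in which likewise a carbon-carbon bond forms, a carbon-oxygen bond forms, a carbon-carbon double bond becomes a single bond and a carbon-oxygen double bond becomes a single bond. For the class it counts which bonds change and which of them share an atom, nothing else in the molecules; no member has more than 10 non-hydrogen atoms.

Which molecules meet? One is formic acid, `O[CH:2]=[O:9]`. Its carbon C2 carries a hydrogen and a hydroxyl group beside the double bond to O9. The other is propene, `C[CH:4]=[CH2:5]`. Its carbon C4 carries a hydrogen and a methyl group, and C5 is the methylene end of the double bond.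

Which atoms pair up? The methylene end of propene meets the acid carbon, and the doubly bonded oxygen of the acid meets the carbon that carries the methyl group. C5-C2 forms, and C4-O9 forms.

What happens to the two double bonds? C4-C5 drops to a single bond, and C2-O9 drops to a single bond. Neither of them breaks.

What is new in the product, `C[CH:4]1[O:9][CH:2](O)[CH2:5]1`? It has a four-membered ring of three carbons and one oxygen, an oxetane. C2 now bears the hydroxyl group and a hydrogen, C4 bears the methyl group and a hydrogen, and O9 and C5 each link C2 to C4.

In this class two molecules meet at the saddle point; level, geometries and harmonic frequencies: B3LYP-D3(BJ)/def2-SVP, gas phase; both barriers count from the separated molecules. No vibration is ever at rest; what all of them keep at absolute zero is the zero-point energy, and its change enters the barrier. This step's barrier: 53.0 kcal/mol in electronic energy, 53.9 kcal/mol with zero-point energy; the correction is +0.9 kcal/mol. Over 181 counted steps of the class: a median correction of +1.0 kcal/mol, +0.1 kcal/mol to +2.0 kcal/mol for four in five; this step's correction lies inside that range. To estimate a further step of this class, add 1.0 kcal/mol to its electronic barrier and expect to be within 1.0 kcal/mol, as for at least four in five counted steps. The rule's answer for this step is 54.0 kcal/mol, the calculated barrier 53.9 kcal/mol; they part by 0.1 kcal/mol: inside the margin.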